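Student: When someone quotes "the barrier" for this elimination, which number do they mean?

Tutor: Begin with the structure, `CS[C:3](=[S:8])[O:7][CH2:5][CH2:9]C#N`. C3 carries a methylthio group, the doubly bonded S8 and the oxygen O7. O7 is joined to the methylene carbon C5. Its neighbour C9 bears the cyano group and H9. Going to `CS[C:3](=[O:7])[SH:8]` and `[CH2:5]=[CH:9]C#N`, H9-S8 forms, H9-C9 breaks and C5-O7 breaks. The reacting atoms make a ring of six at the transition state.

From the structures alone, the forecaster reasoned that the cyano group on C9 would steady negative charge developing there and would conjugate with the nascent double bond. It reasoned that C5, being primary, would offer no cation-like help. The cyano group was therefore expected to trim the barrier of an unactivated xanthate. For the reaction energy, the forecaster thought that the gain from turning the thiocarbonyl into a carbonyl would be offset by the cost of the bonds given up against a weaker bond to sulfur.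

A convention comes before any energy: the level is ωB97M-V/def2-TZVP//B3LYP-D3(BJ)/def2-SVP in the gas phase and the energies are given in electronic energy, unless something else is named; a barrier is counted from the reactant at its lowest located minimum. At this level the calculation gives a 44.8 kcal/mol barrier. On the height of the step, the forecast of 32.0 kcal/mol for the barrier came out 12.8 kcal/mol too low. On the balance of the two sides, the blind forecast of 8.0 kcal/mol for the reaction energy between the separate, relaxed molecules of the two sides at ωB97M-V/def2-TZVP came out 4.2 kcal/mol too low.

Now change the kind of energy. Zero-point energy is the vibrational energy that a molecule keeps even at absolute zero. Here going from electronic energy to electronic energy with zero-point energy lowers the barrier by 5.2 kcal/mol. Enthalpy adds the thermal energy of motion at the chosen temperature. The calculation gives a 39.7 kcal/mol barrier in enthalpy above the reactant at its lowest located minimum at ωB97M-V/def2-TZVP//B3LYP-D3(BJ)/def2-SVP in the gas phase. Free energy adds the entropy term, with every vibration treated as a harmonic oscillator. That yields a 39.5 kcal/mol barrier in free energy (harmonic, 1 atm) above the reactant at its lowest located minimum at ωB97M-V/def2-TZVP//B3LYP-D3(BJ)/def2-SVP in the gas phase. In the treatment after Grimme, the entropy of each vibration is a blend of a harmonic oscillator's and a free rotor's, and the softer the vibration, the more of the rotor goes in. With it the calculation gives a 39.4 kcal/mol barrier in free energy (low modes after Grimme, 1 atm) above the reactant at its lowest located minimum at ωB97M-V/def2-TZVP//B3LYP-D3(BJ)/def2-SVP in the gas phase.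

The second choice is the starting point. Counted along the path, the calculation gives a 44.8 kcal/mol barrier in electronic energy above the minimum at the reactant end of the path at ωB97M-V/def2-TZVP//B3LYP-D3(BJ)/def2-SVP in the gas phase.

The third choice is the level of theory, and on this one geometry the barrier in electronic energy above the reactant at its lowest located minimum comes to 39.3 kcal/mol at B3LYP-D3(BJ)/def2-SVP, 41.1 kcal/mol at PBE0-D3(BJ)/def2-SVP, 44.7 kcal/mol at ωB97X-D/def2-SVP, 43.5 kcal/mol at ωB97X-D/def2-TZVP and 44.8 kcal/mol at ωB97M-V/def2-TZVP.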